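`Fc1ccccc1[C:6]1=[CH:1][C@H:4]2O[C@@H:2]1[CH:8]=[CH:3]2>>Fc1ccccc1[C:6]#[CH:1].o1[cH:4][cH:3][cH:8][cH:2]1`

`F[C:6]1=[CH:1][C@H:4]2O[C@@H:2]1[CH:8]=[CH:3]2>>F[C:6]#[CH:1].o1[cH:4][cH:3][cH:8][cH:2]1`

Taken from left to right as drawn, the one reaction is a retro-Diels-Alder loss of an alkyne from a 7-oxanorbornadiene to a furan and so is the other.

The one change between the two structures is the group on C6: a 2-fluorophenyl ring in the 2-fluorophenyl member, a fluorine atom in the fluoro member. On the left-hand side of each reaction stands a single bridged molecule, a six-membered carbon ring spanned by an oxygen bridge. Its double bonds are C6-C1 and C3-C8, and the oxygen links C4 and C2. On the right-hand side stand two molecules: furan, whose ring holds the oxygen with C4, C3, C8 and C2, and an alkyne made of C6 and C1. C4-C1 and C2-C6 are lost. C6-C1 rises to a triple bond, C4-C3 and C8-C2 rise to double bonds, and C3-C8 drops to a single bond. The changed group sits directly on C6, an atom whose bonds change, on both sides: on the left-hand side C6 is a ring carbon of the bridged molecule, on the right-hand side an alkyne carbon, with C1 bearing hydrogen. In the fluoro member the fluorine is bonded to C6 itself; in the 2-fluorophenyl member a phenyl ring carbon is bonded to C6, and the fluorine stands on the neighbouring ring carbon, further off.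

Neither the level nor the medium changes: each number is a reaction energy at B3LYP-D3(BJ)/def2-SVP in the gas phase; reaction energies are ranked with their signs, the more negative being the lower, and not ranked at 1.0 kcal/mol or less apart; the four numbers rest on the structures optimised at B3LYP-D3(BJ)/def2-SVP, on which the harmonic frequencies are computed at the same level; both reaction energies are defined alike: the difference between the separate, relaxed molecules of the two sides, with the left-hand side subtracted; free energy is meant at 298.15 K, with each molecule as an ideal gas at 1 atm; one molecule ends as two in both reactions: translation and rotation are gained at the cost of vibration, a gain of entropy that the free energy counts and the electronic energy does not.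

In electronic energy the 2-fluorophenyl member shows a reaction energy of 13.5 kcal/mol, the fluoro member one of 23.4 kcal/mol; the 2-fluorophenyl member's reaction energy is the lower of the two, by 9.9 kcal/mol.

The 2-fluorophenyl member has a reaction energy of -3.1 kcal/mol in free energy, the fluoro member one of 8.7 kcal/mol; the two differ by 11.8 kcal/mol, with the 2-fluorophenyl member the lower.

Subtracting the 2-fluorophenyl member's reaction energy from the fluoro member's gives the energy of a formal exchange: the fluoro member's reaction forwards, the 2-fluorophenyl member's backwards.

The 2-fluorophenyl member's reaction energy shifts by -16.6 kcal/mol between electronic energy and free energy; the fluoro member's shifts by -14.7 kcal/mol; that takes the difference from +9.9 kcal/mol to +11.8 kcal/mol: a change of 1.9 kcal/mol.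

From 157 reactions of this class 202 pairs were formed and counted: the median sizes are 15.3 kcal/mol for the shift of a reaction energy and 0.3 kcal/mol for the change of a difference; in eight pairs out of ten the change stays at 1.3 kcal/mol or less; a lower member can be named in electronic energy in 108 pairs: in free energy the same member is lower in 94, the other in none, and the call is too close in 14; this pair was itself counted.

For one more pair from the class, take the difference in free energy to be its value in electronic energy: within 1.3 kcal/mol of that value eight times out of ten; the lower member stays the lower in 94 of 108 pairs that can be ranked; for a single reaction energy the median shift is 15.3 kcal/mol, two times the difference's 0.3 kcal/mol or more; agreement between the two settings is counted; the accuracy of the harmonic treatment is a separate matter.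

The rule, applied to this pair, misses by 1.9 kcal/mol, outside the 1.3 kcal/mol allowed; the 2-fluorophenyl member stays the lower member, in electronic energy and in free energy.

How often such an estimate holds was counted on some computed cases of the class; for further cases it may hold less often.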